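Notes to self on the fragmentation of `C[O:9][CH2:1]/[C:2](C)=N\O`. Bonds that change: C1-C2 breaks, C1-H1 breaks, and C2-H1 forms. The whole step, with labels, is `C[O:9][CH2:1]/[C:2](C)=N\O>>C[O+:9]=[CH-:1].C/[CH:2]=N/O`.

Reading the structures: C1 is the methylene carbon between the ether oxygen O9 and the oxime carbon C2. H1 starts on C1 and ends on C2, while the link between these two carbons is cut. So one molecule turns into two: `[CH-:1]=[O+:9]C`, which keeps C1 and O9 and is drawn with a formal minus on C1 and a formal plus on O9, and `C/[CH:2]=N/O`, which carries the former H1 on C2. O9-C1 is drawn single in the reactant and rises to a double bond in that fragment. At the saddle point the reacting atoms C1, C2 and H1 form a ring of three atoms.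

Questions for these notes: how high is the barrier, how does the product end of the path stand against the reactant end, and how much does each number move when the level is changed?

Convention for everything below: the level is B3LYP-D3(BJ)/def2-SVP in the gas phase and the energies are given in electronic energy, unless something else is named; a barrier is counted from the minimum at the reactant end of the path. Only the geometry's own level was used for optimising the saddle point and the minima on both sides; every other level is a single point on those structures.

For the climb the calculation gives a barrier of 82.7 kcal/mol in electronic energy above the minimum at the reactant end of the path at B3LYP-D3(BJ)/def2-SVP in the gas phase. For the two ends of the path it gives a reaction energy of 67.8 kcal/mol in electronic energy between the minima at the two ends of the path at B3LYP-D3(BJ)/def2-SVP in the gas phase.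

What does the dispersion term do here? Leaving it out, the calculation gives a barrier of 82.0 kcal/mol in electronic energy above the minimum at the reactant end of the path at B3LYP/def2-SVP//B3LYP-D3(BJ)/def2-SVP in the gas phase, and at B3LYP-D3(BJ)/def2-SVP, in electronic energy, the D3(BJ) dispersion term moves the barrier, counted from the minimum at the reactant end of the path, by 0.7 kcal/mol, which counts as about the same. The ends of the path then come with a reaction energy of 66.3 kcal/mol in electronic energy between the minima at the two ends of the path at B3LYP/def2-SVP//B3LYP-D3(BJ)/def2-SVP in the gas phase.

Next functional, with the other basis set. The calculation gives a barrier of 90.2 kcal/mol in electronic energy above the minimum at the reactant end of the path at M06-2X/def2-TZVP//B3LYP-D3(BJ)/def2-SVP in the gas phase. As for the shift, going from B3LYP-D3(BJ)/def2-SVP to M06-2X/def2-TZVP//B3LYP-D3(BJ)/def2-SVP, in electronic energy in the gas phase, raises the barrier, counted from the minimum at the reactant end of the path, by 7.5 kcal/mol. Alongside it stands a reaction energy of 68.0 kcal/mol in electronic energy between the minima at the two ends of the path at M06-2X/def2-TZVP//B3LYP-D3(BJ)/def2-SVP in the gas phase.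

The remaining functional, same basis set. Here the calculation gives a barrier of 89.0 kcal/mol in electronic energy above the minimum at the reactant end of the path at ωB97M-V/def2-TZVP//B3LYP-D3(BJ)/def2-SVP in the gas phase and a reaction energy of 65.7 kcal/mol in electronic energy between the minima at the two ends of the path at ωB97M-V/def2-TZVP//B3LYP-D3(BJ)/def2-SVP in the gas phase. As for the shift, going from B3LYP-D3(BJ)/def2-SVP to ωB97M-V/def2-TZVP//B3LYP-D3(BJ)/def2-SVP, in electronic energy in the gas phase, raises the barrier, counted from the minimum at the reactant end of the path, by 6.3 kcal/mol.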